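`C[NH:3][c:4]1[n:8][nH][cH:1][cH:6]1`

Question: for the shift of H3 from N3 to C6 in `CNc1cc[nH]n1`, how high is the barrier, how long are the two changing bonds to hydrogen at the transition state, and where on the path does that transition state lie?

The forecaster could see the drawn structures, the list of bonds that change, the level and the medium. It could see no energy, no length and no bond order. The reaction as drawn is `C[NH:3][c:4]1[n:8][nH][cH:1][cH:6]1>>C[N:3]=[C:4]1[N-:8]N[CH+:1][CH2:6]1`. The reactant is a five-membered ring with two adjacent nitrogen atoms, and a methylamino group hangs on ring carbon C4. H3 sits on the exocyclic nitrogen N3. In the product `C[N:3]=[C:4]1[CH2:6][CH+:1]N[N-:8]1` the N3-H3 bond is broken and the C6-H3 bond is formed. N3-C4 rises to a double bond. N8 carries a formal negative charge and C1 a formal positive one. C6 is bonded to C4, and C4 is bonded to N3, so the hydrogen passes between two atoms that share one neighbour. The atoms N3, C4, C6 and H3 close a four-membered ring at the transition state.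

The forecaster reasoned that a hydrogen bridging two atoms with no bond between them would be poorly bonded to both. It expected the narrow angle at C4 to add to the cost. The forecaster argued that the product should lie well above the reactant, since the ring would give up its cyclic delocalisation. It also thought that separated charges would find no support from any surroundings. From these penalties the forecaster inferred that the barrier would be very costly. The forecaster concluded that such a high-lying product should pull the transition state toward the product side. It therefore expected the hydrogen to be past the midpoint of its journey, though its forecast lengths left the new bond to carbon slightly the longer of the two. Both bonds should, in the forecaster's view, be well stretched beyond ordinary covalent lengths.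

Now to the geometry of the optimised structures. At the start the amino hydrogen is held with N3-H3 measuring 1.01 Å at the reactant end of the path, and the journey closes with C6-H3 measuring 1.10 Å at the product end of the path. At the saddle point the calculation finds C6-H3 measuring 1.41 Å at the transition state. The forecast of 1.38 Å for C6-H3 is 0.03 Å shorter than the calculated value and counts as a hit. The other contact of the hydrogen is N3-H3 measuring 1.46 Å. On that breaking bond, the forecast of 1.36 Å for N3-H3 is 0.10 Å shorter than the calculated value and counts as a hit. The structure has a single imaginary frequency of 1998i cm-1. Within that mode, C6-H3 makes up 47% of the stretching of the two forming and breaking bonds in the imaginary mode, and N3-H3 makes up 53% of the stretching of the two forming and breaking bonds in the imaginary mode.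

The next matter is how the bonding is shared out, and here charges are IAO charges and bond orders are Wiberg bond orders in the IAO basis, at B3LYP-D3(BJ)/def2-SVP. The hydrogen is tied to its two partners by C6-H3 with a bond order of 0.44 at the transition state and N3-H3 with a bond order of 0.38. Around the ring of four, the computed values are N3-C4 with a bond order of 1.45 and C4-C6 with a bond order of 1.04. In terms of progress, C6-H3 stands at 48% of its change in bond order, while N3-H3 stands at 59% of its change in bond order. The two forming and breaking bonds have made 54% of their change in bond order on average. As to the shape of the path, the path runs in one stage. Concerning the place of the saddle point on it, the blind forecast that the transition state would be late does not hold: the transition state is central.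

The energies remain. For them, the level is ωB97M-V/def2-TZVP//B3LYP-D3(BJ)/def2-SVP in the gas phase and the energies are given in electronic energy, unless something else is named; a barrier is counted from the minimum at the reactant end of the path. The two ends of the path are separated by a reaction energy of 39.2 kcal/mol in electronic energy between the minima at the two ends of the path at ωB97M-V/def2-TZVP//B3LYP-D3(BJ)/def2-SVP in the gas phase. The climb to the saddle point comes out as a barrier of 92.0 kcal/mol in electronic energy above the minimum at the reactant end of the path at ωB97M-V/def2-TZVP//B3LYP-D3(BJ)/def2-SVP in the gas phase. The blind forecast of 68.0 kcal/mol for the barrier in electronic energy above the minimum at the reactant end of the path at ωB97M-V/def2-TZVP//B3LYP-D3(BJ)/def2-SVP in the gas phase lies 24.0 kcal/mol under the calculated value.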